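I look at the drawing. The methoxy member is `C[c:8]1[cH:3][cH:2]c(=O)o[cH:4]1.CO[C:1]#[C:7]C>>CO[C:1]1=[C:7](C)[C@H:2]2C(=O)O[C@@H:4]1[C:8](C)=[CH:3]2`. The bromo member is `C[c:8]1[cH:3][cH:2]c(=O)o[cH:4]1.C[C:7]#[C:1]Br>>C[C:8]1=[CH:3][C@H:2]2C(=O)O[C@@H:4]1[C:1](Br)=[C:7]2C`. The ring partner is the same in both: `C[c:8]1[cH:3][cH:2]c(=O)o[cH:4]1`. C2 sits beside the lactone carbonyl carbon. C4 sits beside the ring oxygen. C8 carries a methyl group. On the alkyne, C7 carries a methyl group in both members. C1 carries the one group that differs: a methoxy group in one member, a bromine atom in the other. That group stands directly on an atom that gains a bond. I commit to the bonds: C2-C7 forms, and C4-C1 forms.

What would one expect from these structures alone? The forecaster reasoned that the lactone carbonyl would leave the ring partner short of electrons. It reasoned that the ring would react best with an electron-rich alkyne. The forecaster thought the methoxy group would push density onto C7 and would raise the occupied frontier level of the alkyne. The forecaster judged that bromine would be a weak donor and would leave the alkyne close to an unactivated one. The forecaster thought that C1 landing on C4 would cost the methoxy member part of its benefit. It expected the oxygen donor to outweigh that. It expected the methoxy member to have the lower barrier and put a size on the gap.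

What follows is electronic energy at ωB97M-V/def2-TZVP on geometries from B3LYP-D3(BJ)/def2-SVP in the gas phase wherever nothing else is named, with each barrier counted from the complex of the two partners. On the direction of the effect, the blind forecast that the methoxy member would have the lower barrier holds: the barrier in electronic energy above the complex of the two partners at ωB97M-V/def2-TZVP//B3LYP-D3(BJ)/def2-SVP in the gas phase for the methoxy member, 27.8 kcal/mol, is lower than that for the bromo member, 29.2 kcal/mol. The blind forecast of 3.0 kcal/mol for the gap by which the methoxy member would lie below the other, both barriers taken in electronic energy above the complex of the two partners at ωB97M-V/def2-TZVP//B3LYP-D3(BJ)/def2-SVP in the gas phase, came out 1.6 kcal/mol too large, which counts as a hit. I write the effect down once: the barrier in electronic energy above the complex of the two partners at ωB97M-V/def2-TZVP//B3LYP-D3(BJ)/def2-SVP in the gas phase of the methoxy member lies 1.4 kcal/mol below that of the bromo member.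

Now I open the two transition states. By bond order is meant the Wiberg bond order in the IAO basis, by charge the IAO charge, at B3LYP-D3(BJ)/def2-SVP. The changed group sits on C1. I ask about the bond at C1 now. The calculation finds that C4-C1 at the transition state of the methoxy member, 1.96 Å, is shorter than that bond at the transition state of the bromo member, 2.11 Å. I turn to the other new bond, C2-C7. Here C2-C7 at the transition state of the methoxy member, 2.68 Å, is longer than that bond at the transition state of the bromo member, 2.47 Å. Inside the methoxy member, at the transition state of the methoxy member, C2-C7 is less advanced than C4-C1. Inside the bromo member, C4-C1 at the transition state of the bromo member, 2.11 Å, is shorter than C2-C7, 2.47 Å. I check the position along the path. The transition state is early in both members.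

Now the charges on the reacting atoms. I start at C1, the atom that bears the group. The charge on C1 at the transition state of the methoxy member, 0.11 e, is more positive than that at the transition state of the bromo member, -0.20 e. I take C2 and C4 now. The two members are about the same in the charge on C2 and the charge on C4, all at the transition state. Where does each step end? The reaction energy in electronic energy between the minima at the two ends of the path at ωB97M-V/def2-TZVP//B3LYP-D3(BJ)/def2-SVP in the gas phase for the bromo member, -39.8 kcal/mol, is higher than that for the methoxy member, -41.2 kcal/mol. I return to the alkyne and take C7, the carbon with the methyl group. The charge on C7 at the transition state of the bromo member, -0.01 e, is more positive than that at the transition state of the methoxy member, -0.09 e. Does the charge on C7 go along with the barrier in this pair? In this pair the lower barrier in electronic energy above the complex of the two partners at ωB97M-V/def2-TZVP//B3LYP-D3(BJ)/def2-SVP in the gas phase goes with the more negative charge on C7 at the transition state.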